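`N#CC[C@@H:8]1[C:7](=O)[CH:4]=[C:9]1Cl`

Reading this as someone who makes such rings, I start with what sits on them. The four-membered ring has a carbonyl carbon, C7, with its oxygen. On one side of C7 stands C8, which carries one hydrogen and a methylene arm ending in a cyano group. On the other side stands C4, which carries one hydrogen. C4 is double-bonded to C9, the carbon with the chlorine, and C9 is bonded to C8 as well, which completes the ring of four carbons.

The step as drawn is `N#CC[C@@H:8]1[C:7](=O)[CH:4]=[C:9]1Cl>>N#CC/[CH:8]=[C:9](\Cl)[CH:4]=[C:7]=O`. The step drawn here, read from left to right, is an electrocyclic ring opening of a cyclobutenone to a vinylketene.

Now the bookkeeping from left to right. C7-C8 breaks, which opens the ring. C7-C4 rises to a double bond, so C7 ends up with two double bonds, one to oxygen and one to C4. C9-C8 rises to a double bond, and C4-C9 drops to a single bond. The chlorine stays on C9, and the cyano arm stays on C8. C8, a stereocentre on the left, is a double-bond carbon on the right.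

The saddle point and the minima on both sides were optimised at B3LYP-D3(BJ)/def2-SVP, and two further levels are single points on those structures. What does it cost to open this ring? How far does that number differ from level to level? And which side of the drawn equation lies lower in energy?

One convention covers all the energies here: barriers are counted from the reactant at its lowest located minimum; unless something else is named they are given in electronic energy, in the gas phase, at B3LYP-D3(BJ)/def2-SVP. I want the differences between levels in view before any value.

Set against B3LYP-D3(BJ)/def2-SVP, PBE0-D3(BJ)/def2-TZVP//B3LYP-D3(BJ)/def2-SVP raises the barrier, counted from the reactant at its lowest located minimum, by 1.7 kcal/mol, both in electronic energy in the gas phase. Next, set against B3LYP-D3(BJ)/def2-SVP, ωB97X-D/def2-SVP//B3LYP-D3(BJ)/def2-SVP raises the barrier, counted from the reactant at its lowest located minimum, by 5.1 kcal/mol, both in electronic energy in the gas phase.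

Now the values themselves, for anyone who wants a number to quote for this ring opening. The calculation gives a barrier in electronic energy above the reactant at its lowest located minimum at B3LYP-D3(BJ)/def2-SVP in the gas phase that comes to 22.6 kcal/mol. The same saddle point also carries a barrier in electronic energy above the reactant at its lowest located minimum at PBE0-D3(BJ)/def2-TZVP//B3LYP-D3(BJ)/def2-SVP in the gas phase that comes to 24.3 kcal/mol. The third value for it is a barrier in electronic energy above the reactant at its lowest located minimum at ωB97X-D/def2-SVP//B3LYP-D3(BJ)/def2-SVP in the gas phase that comes to 27.7 kcal/mol.

That leaves the two ends of the step, the closed ring on the left and the open chain on the right. The computed balance starts with a reaction energy of -4.0 kcal/mol in electronic energy between the separate, relaxed molecules of the two sides at B3LYP-D3(BJ)/def2-SVP in the gas phase. Next comes a reaction energy of -0.3 kcal/mol in electronic energy between the separate, relaxed molecules of the two sides at PBE0-D3(BJ)/def2-TZVP//B3LYP-D3(BJ)/def2-SVP in the gas phase. The third entry is a reaction energy of 0.8 kcal/mol in electronic energy between the separate, relaxed molecules of the two sides at ωB97X-D/def2-SVP//B3LYP-D3(BJ)/def2-SVP in the gas phase.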